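`O=c1o[cH:5][cH:1][cH:3][c:8]1C(F)(F)F.c1csc([C:4]#[CH:9])c1`

I start with what is drawn. The ring `O=c1o[cH:5][cH:1][cH:3][c:8]1C(F)(F)F` carries a trifluoromethyl group on C8, next to the ring carbonyl. C5 sits next to the ring oxygen. The partner is a terminal alkyne, and its C9 bears only hydrogen. The group on C4 is what varies: 2-thienyl in `C#Cc1cccs1`, trifluoromethyl in `C#CC(F)(F)F`. I write out the 2-thienyl member: `O=c1o[cH:5][cH:1][cH:3][c:8]1C(F)(F)F.c1csc([C:4]#[CH:9])c1>>O=C1O[C@H:5]2[CH:1]=[CH:3][C@:8]1(C(F)(F)F)[CH:9]=[C:4]2c1cccs1`. Two new bonds form, C8-C9 and C5-C4. In the ring, C3-C1 rises to a double bond while C1-C5 and C3-C8 drop to single bonds, and in the alkyne, C4-C9 drops from a triple to a double bond. The varied group sits on C4, an atom that gains a bond.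

Now I set out what a forecaster expected from these structures. The forecaster reasoned that C8 would be a nucleophilic site and C5 the electrophilic end of the ring. The forecaster expected C9 to be the electrophilic end of the trifluoromethyl alkyne, and it thought that both forming bonds would gain from complementary charge flow. The forecaster reasoned that C9 of the 2-thienyl alkyne would be a nucleophilic end meeting a nucleophilic C8, and it judged that match poor. It expected that bending the conjugated 2-thienyl alkyne would cost more as well. The forecaster concluded that the trifluoromethyl member would have the lower barrier, and it put a figure on the gap.

The level is ωB97M-V/def2-TZVP//B3LYP-D3(BJ)/def2-SVP in the gas phase and the energies are given in electronic energy, unless something else is named; a barrier is counted from the separated molecules. First the direction. The blind forecast that the trifluoromethyl member would have the lower barrier holds: the barrier in electronic energy above the separated molecules at ωB97M-V/def2-TZVP//B3LYP-D3(BJ)/def2-SVP in the gas phase for the 2-thienyl member, 23.1 kcal/mol, is higher than that for the trifluoromethyl member, 18.9 kcal/mol. The size of the gap comes next. The blind forecast of 4.0 kcal/mol for the gap by which the trifluoromethyl member would lie below the other, both barriers taken in electronic energy above the separated molecules at ωB97M-V/def2-TZVP//B3LYP-D3(BJ)/def2-SVP in the gas phase, came out 0.2 kcal/mol too small, which counts as a hit. In the calculation, the barrier in electronic energy above the separated molecules at ωB97M-V/def2-TZVP//B3LYP-D3(BJ)/def2-SVP in the gas phase of the 2-thienyl member lies 4.2 kcal/mol above that of the trifluoromethyl member. One more pair of barriers belongs here. The barrier in electronic energy above the separated molecules at B3LYP-D3(BJ)/def2-SVP in the gas phase for the trifluoromethyl member, 14.3 kcal/mol, is lower than that for the 2-thienyl member, 18.3 kcal/mol.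

I turn to the transition states. Bond orders are Wiberg bond orders in the IAO basis and charges are IAO charges, at B3LYP-D3(BJ)/def2-SVP. The transition state is early in both members. The varied group stands on C4. I take C5-C4 now. The two members are about the same in the share of its change in bond order that C5-C4 has made, the charge on C8 and the charge on C5, all at the transition state. Now C8-C9, at the terminal carbon. The share of its change in bond order that C8-C9 has made at the transition state of the 2-thienyl member, 37%, is larger than that at the transition state of the trifluoromethyl member, 31%. Within the trifluoromethyl member, C5-C4 and C8-C9 are about equally far along at the transition state of the trifluoromethyl member.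

Where does the step end? The reaction energy in electronic energy between the separate, relaxed molecules of the two sides at ωB97M-V/def2-TZVP//B3LYP-D3(BJ)/def2-SVP in the gas phase for the 2-thienyl member, -40.2 kcal/mol, is higher than that for the trifluoromethyl member, -45.9 kcal/mol.

Now the charges on the two alkyne carbons. I begin at the carbon that bears the group. The charge on C4 at the transition state of the trifluoromethyl member, -0.11 e, is more negative than that at the transition state of the 2-thienyl member, -0.05 e. At the terminal carbon, the charge on C9 at the transition state of the trifluoromethyl member, -0.13 e, is more positive than that at the transition state of the 2-thienyl member, -0.18 e.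

Does the charge on C9 go along with the barrier here?

In this pair the lower barrier in electronic energy above the separated molecules at ωB97M-V/def2-TZVP//B3LYP-D3(BJ)/def2-SVP in the gas phase goes with the less negative charge on C9 at the transition state.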